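In `[CH2:5]=[N+:2]=[N-:3]` the methylene carbon C5 is bonded to the central nitrogen N2, which carries the terminal nitrogen N3. In `[CH2:8]=[C:4](OC(C)=O)C(=O)OC` the alkene carbon C4 bears both a methyl ester group and an acetoxy group, whereas its neighbour C8 is an unsubstituted methylene end. The product `COC(=O)[C@@:4]1(OC(C)=O)[CH2:8][CH2:5][N:2]=[N:3]1` contains a five-membered ring. To reach it, C5-C8 forms and N3-C4 forms, so C4 becomes a quaternary centre joined to nitrogen. At the saddle point, where the carbonyl group of the methyl ester lies s-cis to the C4-C8 double bond, the reacting atoms make up a ring of five atoms.

The forecaster reasoned that the dipole is very reactive and that the ester group activates the alkene, so that the climb should be easy. It thought that the two substituents on C4 and the loss of the alkene's own stabilisation would make the climb somewhat harder than for a simple acrylate. For the reaction energy the forecaster argued that two pi bonds are traded for two sigma bonds in a new ring, which should release much energy. It expected the quaternary centre and the lost stabilisation of the alkene to temper that release.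

An energy needs its convention: the level is ωB97M-V/def2-TZVP//B3LYP-D3(BJ)/def2-SVP in the gas phase and the energies are given in electronic energy, unless something else is named; a barrier is counted from the separated molecules. For the approach of the two molecules the calculation gives a 9.4 kcal/mol barrier in electronic energy above the separated molecules at ωB97M-V/def2-TZVP//B3LYP-D3(BJ)/def2-SVP in the gas phase. On this height, the blind forecast of 13.0 kcal/mol for the barrier in electronic energy above the separated molecules at ωB97M-V/def2-TZVP//B3LYP-D3(BJ)/def2-SVP in the gas phase was 3.6 kcal/mol too high. The ring closure as a whole comes out with a -39.9 kcal/mol reaction energy in electronic energy between the separate, relaxed molecules of the two sides at ωB97M-V/def2-TZVP//B3LYP-D3(BJ)/def2-SVP in the gas phase. The blind forecast of -36.0 kcal/mol for the reaction energy in electronic energy between the separate, relaxed molecules of the two sides at ωB97M-V/def2-TZVP//B3LYP-D3(BJ)/def2-SVP in the gas phase was 3.9 kcal/mol too high.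

The same saddle point can be quoted in other kinds of energy. With the vibrational ground state included it becomes an 11.3 kcal/mol barrier in electronic energy with zero-point energy above the separated molecules at ωB97M-V/def2-TZVP//B3LYP-D3(BJ)/def2-SVP in the gas phase, and the thermal terms lead to a 10.5 kcal/mol barrier in enthalpy above the separated molecules at ωB97M-V/def2-TZVP//B3LYP-D3(BJ)/def2-SVP in the gas phase. The free energy of activation is the free energy of the transition state minus that of the chosen starting point. In the harmonic treatment the computed value is a 23.1 kcal/mol barrier in free energy (harmonic, 1 atm) above the separated molecules at ωB97M-V/def2-TZVP//B3LYP-D3(BJ)/def2-SVP in the gas phase. Treating the low modes after Grimme yields a 23.4 kcal/mol barrier in free energy (low modes after Grimme, 1 atm) above the separated molecules at ωB97M-V/def2-TZVP//B3LYP-D3(BJ)/def2-SVP in the gas phase. A change of standard state in the harmonic treatment leaves a 21.2 kcal/mol barrier in free energy (harmonic, 1 M) above the separated molecules at ωB97M-V/def2-TZVP//B3LYP-D3(BJ)/def2-SVP in the gas phase.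

The starting point of the count remains. The two partners form a complex ahead of the saddle point, and from there the optimised structures show a 14.2 kcal/mol barrier in electronic energy above the complex of the two partners at ωB97M-V/def2-TZVP//B3LYP-D3(BJ)/def2-SVP in the gas phase. In free energy the count from that complex is a 17.7 kcal/mol barrier in free energy (harmonic, 1 M) above the complex of the two partners at ωB97M-V/def2-TZVP//B3LYP-D3(BJ)/def2-SVP in the gas phase.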